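Notes on one carbon shift across a three-membered ring. The forecaster had the structures, the list of bonds that change, the level and the medium in front of it, and it saw no number of the calculation: no energy, no length, no bond order.

The reaction as drawn: `O=[CH:4][CH:3]1[CH2:5][CH2:2]1>>O=[CH:4][CH2:5][CH:3]=[CH2:2]`. Read the left side. C3, C5 and C2 make a three-membered ring, and C3 carries the formyl carbon C4 with its oxygen. Now read the right side. C4 sits on C5, C5 sits on C3, and C3 and C2 make a terminal double bond. So C5-C4 forms, C3-C4 breaks, C5-C2 breaks, and C3-C2 rises to a double bond. The ring is gone on the right side, the oxygen stays on C4, and no hydrogen moves from one carbon to another.

The forecaster pictured this as a formal shift of the formyl carbon across the ring. It reasoned that the ring's bent bonds would stand in for the pi system of an allyl fragment. The forecaster thought that such a carbon shift would be concerted only in a nearly diradical sense. It expected the cost to be dominated by bond reorganization and by product stability to a lesser degree. The forecaster reasoned that the carbonyl on C4 should spread any radical or anionic character building there onto oxygen. It argued that the ring would act as a good electron donor into that acceptor, and that both effects should lower the cost compared with a bare alkyl migration. At the saddle the forecaster expected C4 to sit roughly midway between C3 and C5, bridging the two. It expected the breaking C3-C4 and the forming C5-C4 to be long and nearly equal, as in a symmetric bridged migration. The forecaster concluded that a barrier dominated by bond reorganization should put the saddle central along the path.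

Now the calculation. The saddle point it locates has a single imaginary frequency of 704i cm-1. The reacting atoms form a ring of four atoms there.

Geometry comes next, one bond at a time. On the breaking side, the reactant has C3-C4 measuring 1.49 Å at the reactant end of the path. The optimised saddle has C3-C4 measuring 1.56 Å at the transition state. The forecast of 2.15 Å for C3-C4 came out 0.59 Å too long.

On the forming side, the product has C5-C4 measuring 1.52 Å at the product end of the path. Back at the saddle, the structure shows C5-C4 measuring 1.61 Å at the transition state. The forecast of 2.15 Å for C5-C4 came out 0.54 Å too long. Side by side, C3-C4 at the transition state, 1.56 Å, is shorter than C5-C4, 1.61 Å. For the ring bond that opens, the computed geometry has C5-C2 measuring 1.49 Å at the reactant end of the path, then C5-C2 measuring 2.20 Å at the transition state.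

A convention before going on: bond orders are Wiberg bond orders in the IAO basis and charges are IAO charges, at B3LYP-D3(BJ)/def2-SVP. How far has each bond come at the saddle? The structure carries a C5-C4 bond order of 0.76 at the transition state, a C3-C4 bond order of 0.81 and a C5-C2 bond order of 0.40. Between the carbons of the new double bond the calculation counts a C3-C2 bond order of 1.40. Bond by bond, C5-C4 has made 78% of its change in bond order; C3-C4 has made 22% of its change in bond order; C5-C2 has made 62% of its change in bond order. On average the three forming and breaking bonds stand at 54% of their change in bond order. The blind forecast that the transition state would be central holds: this is a central transition state. At the transition state, C5-C4 is further along than C3-C4, and at the transition state, C5-C2 is further along than C3-C4. The path has a single stage.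

What does the imaginary mode move? Here are the three shares in turn: of the stretching of the three forming and breaking bonds in the imaginary mode, C5-C4 makes up 49%; of the stretching of the three forming and breaking bonds in the imaginary mode, C3-C4 makes up 21%; of the stretching of the three forming and breaking bonds in the imaginary mode, C5-C2 makes up 31%.

What do the two carbons of the new double bond carry? For the one that held the formyl group, the calculation has a charge of -0.19 e on C3 at the reactant end of the path and a charge of -0.13 e on C3 at the transition state. For its neighbour the pair is a charge of -0.24 e on C2 at the reactant end of the path and a charge of -0.15 e on C2 at the transition state.

That leaves the energies. Before any of them, the convention: barriers are counted from the minimum at the reactant end of the path; unless something else is named they are given in electronic energy, in the gas phase, at ωB97M-V/def2-TZVP//B3LYP-D3(BJ)/def2-SVP. Between the two ends of the path there is a reaction energy of 0.1 kcal/mol in electronic energy between the minima at the two ends of the path at ωB97M-V/def2-TZVP//B3LYP-D3(BJ)/def2-SVP in the gas phase. How high is the climb itself? Here, on the geometries optimised at B3LYP-D3(BJ)/def2-SVP, the saddle point's and those of the minima on both sides, the barrier in electronic energy above the minimum at the reactant end of the path in the gas phase comes to 81.0 kcal/mol at B3LYP-D3(BJ)/def2-SVP, 80.7 kcal/mol at M06-2X/def2-TZVP and 80.5 kcal/mol at ωB97M-V/def2-TZVP. The blind forecast of 62.0 kcal/mol for the barrier in electronic energy above the minimum at the reactant end of the path at ωB97M-V/def2-TZVP//B3LYP-D3(BJ)/def2-SVP in the gas phase came out 18.5 kcal/mol too low.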